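At the saddle point of `C[CH:3](C)[C@:5](C)(N)[CH2:7][OH:4]>>C[CH:3](C)[CH2:7][C@:5](C)(N)[OH:4]`, the bonds change in a ring of four reacting atoms: C3, C7, O4 and C5. The class of this step gathers steps that start from one molecule, drawn from two public data sets and recomputed at one level, in each of which, as here, a carbon-carbon bond forms, a carbon-oxygen bond forms, a carbon-carbon bond breaks and a carbon-oxygen bond breaks. In the steps of one class the same bonds change and the same ones share an atom; the members have at most 10 non-hydrogen atoms.

Which molecule enters the step? The reactant is a single neutral amino alcohol with an open chain. C5 is a stereocentre with four non-hydrogen neighbours: a methyl group, an amino group, C3 and C7. C3 carries two methyl groups and one hydrogen, which makes it the central carbon of an isopropyl group on C5. C7 is a methylene carbon, and O4 is the oxygen of the hydroxyl group on it.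

Which bonds are lost? Two bonds break. C5-C3 breaks, which parts the isopropyl group from C5. C7-O4 breaks, which parts the oxygen from the methylene carbon.

Which bonds take their place? Two bonds form, each between atoms that are not bonded in the reactant. C3-C7 forms, a new carbon-carbon bond from the isopropyl carbon to the methylene carbon. C5-O4 forms, a new carbon-oxygen bond.

What is new in the product? C5 now bears the hydroxyl group of O4 alongside its amino group and its methyl group, and this one carbon carries both oxygen and nitrogen. C7 now bears C3, and the chain on C5 is an isobutyl group.

In this class one molecule passes through the saddle point; level, geometries and harmonic frequencies: B3LYP-D3(BJ)/def2-SVP; an ideal gas, 298.15 K, 1 atm; barriers count from the minimum at the reactant end of the path. To reach a free energy of activation the electronic barrier is corrected for zero-point energy, for thermal enthalpy and, through minus the temperature times its change, for entropy. A correction of -6.7 kcal/mol leads from this step's barrier of 90.6 kcal/mol in electronic energy to 83.9 kcal/mol in free energy. 92 steps of the class are counted: their median correction is -4.9 kcal/mol, and four of five run from -6.5 kcal/mol to -2.4 kcal/mol; this step's correction lies under that range. For a further step of the class: its electronic barrier less 4.9 kcal/mol, margin 2.5 kcal/mol: enough in at least four of five counted steps. 90.6 kcal/mol less 4.9 kcal/mol leaves 85.7 kcal/mol; computed: 83.9 kcal/mol; the gap, 1.8 kcal/mol, lies inside the margin; the margin is the longer of that range's two sides from the median, so a step beyond the end nearer the median can still lie inside it.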